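`c1coc(C/[C:8](=[O+:3]/[O-:7])[CH2:2]c2ccco2)c1>>c1coc(C/[C:8]([O:3][OH:7])=[CH:2]\c2ccco2)c1`

`CC/[C:8]([CH2:2]C)=[O+:3]/[O-:7]>>CC/[C:8](=[CH:2]\C)[O:3][OH:7]`

The two reactions drawn here belong to one class: read from left to right, each is a 1,4-shift of a hydrogen from the syn alkyl group of a carbonyl oxide to its end oxygen.

The change between the two structures is the group on C2 and on the other methylene carbon: a 2-furyl group in the 2-furyl member, the reaction drawn at the top, and a methyl group in the methyl member, the one drawn beneath it. Each reactant is a carbonyl oxide: C8 is doubly bonded to the formally positive O3, and O3 is singly bonded to the formally negative O7. C8 also carries two alkyl arms. One arm begins at the methylene carbon C2, which bears H2, a second hydrogen and the varied group. The other arm takes no part in the bond changes; it too is a methylene carbon bearing that member's group. In the 2-furyl member, the group is a five-membered ring with one oxygen atom, joined to C2 through the ring carbon next to that oxygen. In both members, H2-O7 forms and H2-C2 breaks, while C2-C8 rises to a double bond and C8-O3 drops to a single bond. The varied group is thus bonded directly to C2, the reacting atom from which H2 departs. Each product is a hydroperoxide: O7 carries the former H2, C8 bears the O3-O7 chain and the untouched arm, and C2 keeps the varied group and its remaining hydrogen.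

For either member a barrier is the height above the reactant at its lowest located minimum; every barrier below is an electronic energy at B3LYP-D3(BJ)/def2-SVP; no structure is optimised anew in the solvent model: the geometries are the gas-phase ones; at 1.0 kcal/mol or less a gap counts as too close to call. In the gas phase one finds a barrier of 13.8 kcal/mol for the 2-furyl member and of 15.8 kcal/mol for the methyl member; the 2-furyl member's is the lower by 2.0 kcal/mol. The 2-furyl member's barrier stands at 15.0 kcal/mol and the methyl member's at 17.4 kcal/mol in a conductor-like polarizable continuum model of toluene: the 2-furyl member has the lower one, by 2.4 kcal/mol. Set against the gas phase, the conductor-like model of toluene moves the 2-furyl member's barrier by +1.2 kcal/mol and the methyl member's by +1.6 kcal/mol; with its sign, as the methyl member's barrier less the 2-furyl member's, the gap reads +2.0 kcal/mol and then +2.4 kcal/mol: a move of 0.4 kcal/mol. Across 82 counted pairs of 38 reactions in this class, a barrier's move has a median size of 1.1 kcal/mol, a gap's move one of 0.4 kcal/mol, and eight of ten gaps move by no more than 1.0 kcal/mol; the order that is called in the gas phase, in 54 pairs, stands in the conductor-like model of toluene in 48, is turned round in none and is too close to call in 6; the count holds this pair too. If a further pair of this class is in question, what the gap is in the gas phase serves as the estimate in the conductor-like model of toluene, and 1.0 kcal/mol is what eight of ten keep within; against a gap's 0.4 kcal/mol, a barrier's own median move is 1.1 kcal/mol: twice as much or more; the 1.0 kcal/mol comes from the spread of the gaps' moves and holds nothing of the error of the continuum model. The gap of this pair moves by 0.4 kcal/mol, which lies within the 1.0 kcal/mol of eight in ten; the pair's order holds: the 2-furyl member has the lower barrier in the gas phase and in the conductor-like model of toluene.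

How often such an estimate holds was counted on some computed cases of the class; for further cases it may hold less often.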